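`Br/[CH:4]=[CH:1]/[CH:2]=[CH2:6].Fc1ccc([CH:9]=[O:5])cc1`

Bromine sits on C4, one end of the diene `Br/[CH:4]=[CH:1]/[CH:2]=[CH2:6]`, and the other end, C6, is a bare methylene end. The inner carbons C1 and C2 carry only hydrogen. The aldehyde `Fc1ccc([CH:9]=[O:5])cc1` has its carbonyl carbon C9 bonded to O5 and to a benzene ring with fluorine para to it. The whole step is drawn as `Br/[CH:4]=[CH:1]/[CH:2]=[CH2:6].Fc1ccc([CH:9]=[O:5])cc1>>Fc1ccc([C@@H:9]2[CH2:6][CH:2]=[CH:1][C@@H:4](Br)[O:5]2)cc1`. C6-C9 and C4-O5 are the two new bonds, and with them a six-membered ring closes, with bromine on C4 and the aryl ring on C9. In the same step C2-C1 rises to a double bond, while C6-C2, C1-C4 and C9-O5 each drops to a single bond. As drawn, from left to right, this step is a hetero-Diels-Alder reaction of a diene with a heterodienophile.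

The forecaster reasoned that the aldehyde would be a poor partner because its carbon-oxygen double bond was strong. It thought the para fluorine would raise reactivity only slightly. The barrier should exceed that of an all-carbon case in the absence of an acid catalyst. The forecaster argued that charge separation would stay unstabilised in the gas phase. For the overall energy, the forecaster reasoned that the two new single bonds would be stronger than the carbon-carbon and carbon-oxygen pi bonds traded away. It expected the lost conjugation of the diene and of the aryl aldehyde to trim that gain. The forecaster concluded that the step would be clearly downhill.

How high is the saddle point, and in which energy is that height quoted? Unless something else is named, an energy here is an electronic energy at ωB97M-V/def2-TZVP on geometries from B3LYP-D3(BJ)/def2-SVP in the gas phase and a barrier is counted from the separated molecules. The transition state computed for this step is the exo one; the endo one lies lower in energy. The calculation arrives at a 27.4 kcal/mol barrier at ωB97M-V/def2-TZVP//B3LYP-D3(BJ)/def2-SVP in the gas phase, in electronic energy, above the separated molecules. The blind forecast of 26.0 kcal/mol for the barrier in electronic energy above the separated molecules at ωB97M-V/def2-TZVP//B3LYP-D3(BJ)/def2-SVP in the gas phase lies 1.4 kcal/mol under the calculated value and counts as a hit.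

The same geometries can be taken through other levels. The barrier in electronic energy above the separated molecules in the gas phase, always with the saddle point and the minima on both sides as optimised at B3LYP-D3(BJ)/def2-SVP, comes to 23.0 kcal/mol at B3LYP-D3(BJ)/def2-SVP, 24.3 kcal/mol at M06-2X/6-31G(d), 20.7 kcal/mol at PBE0-D3(BJ)/def2-SVP, 26.4 kcal/mol at ωB97X-D/def2-SVP and 27.4 kcal/mol at ωB97M-V/def2-TZVP. Each of these can then be set against the level that produced the geometries. From B3LYP-D3(BJ)/def2-SVP to M06-2X/6-31G(d)//B3LYP-D3(BJ)/def2-SVP the barrier, counted from the separated molecules, rises by 1.3 kcal/mol; both barriers are in electronic energy in the gas phase. In the second comparison, from B3LYP-D3(BJ)/def2-SVP to PBE0-D3(BJ)/def2-SVP//B3LYP-D3(BJ)/def2-SVP the barrier, counted from the separated molecules, falls by 2.3 kcal/mol; both barriers are in electronic energy in the gas phase. The third comparison completes the set: from B3LYP-D3(BJ)/def2-SVP to ωB97X-D/def2-SVP//B3LYP-D3(BJ)/def2-SVP the barrier, counted from the separated molecules, rises by 3.4 kcal/mol; both barriers are in electronic energy in the gas phase.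

The medium is the last thing varied. Going from the gas phase to a conductor-like polarizable continuum model of acetonitrile at B3LYP-D3(BJ)/def2-SVP, in electronic energy, moves the barrier, counted from the separated molecules, by 1.0 kcal/mol: the two values count as about the same, and going from the gas phase to the SMD (solvation model based on density) continuum model of acetonitrile at B3LYP-D3(BJ)/def2-SVP, in electronic energy, moves the barrier, counted from the separated molecules, by 0.5 kcal/mol: the two values count as about the same. Going from the gas phase to a conductor-like polarizable continuum model of toluene at B3LYP-D3(BJ)/def2-SVP, in electronic energy, moves the barrier, counted from the separated molecules, by 0.6 kcal/mol: the two values count as about the same, and going from the gas phase to the SMD (solvation model based on density) continuum model of toluene at B3LYP-D3(BJ)/def2-SVP, in electronic energy, moves the barrier, counted from the separated molecules, by 0.7 kcal/mol: the two values count as about the same.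

What remains is where the step leads. The step has a -29.0 kcal/mol reaction energy at ωB97M-V/def2-TZVP//B3LYP-D3(BJ)/def2-SVP in the gas phase, in electronic energy, between the separate, relaxed molecules of the two sides. The blind forecast of -15.0 kcal/mol for the reaction energy in electronic energy between the separate, relaxed molecules of the two sides at ωB97M-V/def2-TZVP//B3LYP-D3(BJ)/def2-SVP in the gas phase lies 14.0 kcal/mol over the calculated value. The path shows a -25.7 kcal/mol reaction energy at ωB97M-V/def2-TZVP//B3LYP-D3(BJ)/def2-SVP in the gas phase, in electronic energy, between the minima at the two ends of the path. The same path shows a -23.8 kcal/mol reaction energy at B3LYP-D3(BJ)/def2-SVP in the gas phase, in electronic energy, between the minima at the two ends of the path.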